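`[NH:6]=[NH+:5][NH-:8].COC(=O)[CH:3]=[CH2:1]`

The bonds change in a ring of five atoms: N6, N5, N8, C3 and C1. Going round it, three of these atoms come from the nitrogen chain `[NH:6]=[NH+:5][NH-:8]` and two from the ester `COC(=O)[CH:3]=[CH2:1]`. In the chain, N6 is double-bonded to N5, and N5 is singly bonded to N8. N5 carries the formal plus charge and N8 the formal minus charge, and each of the three nitrogens has one hydrogen. In the ester, C1 is the methylene end of the carbon-carbon double bond, and C3 is the carbon that bears the ester group.

Now draw the product, `COC(=O)[C@H:3]1[CH2:1][NH:6][NH:5][NH:8]1`. It is a five-membered ring with three nitrogens in a row and two carbons, and the formal charges are gone. Each nitrogen still has its one hydrogen. The ester group stays on C3, which is now joined to N8 in the ring.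

Two bonds form, N6-C1 and N8-C3. N6-N5 drops to a single bond, and C1-C3 drops to a single bond. That much anyone can read from the drawings. A chemist planning this reaction still has several questions open. How high is the climb? Where on the path does the transition state lie? Is there one stage on the way to the ring, or are there several? And do N6-C1 and N8-C3 change together, or one after the other?

Two conventions are needed before we walk the path. Unless something else is named, an energy here is an electronic energy at B3LYP-D3(BJ)/def2-SVP in the gas phase, and a barrier is counted from the complex of the two partners. The charges are IAO charges and the bond orders are of Wiberg's kind, in the IAO basis.

The thing to watch in the molecule is the pair of gaps between the ends of the nitrogen chain and the ends of the double bond. In the calculation, at 25% of the stretch of the path in which the bonds change the electronic energy at B3LYP-D3(BJ)/def2-SVP in the gas phase is 8.5 kcal/mol above the complex of the two partners, with N6-C1 at 2.30 Å (bond order 0.18), N8-C3 at 2.61 Å (0.11).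

Keep your eye on those same two gaps as the path goes on. Then at 50% of that stretch the energy is 15.0 kcal/mol, with N6-C1 at 1.90 Å (bond order 0.55), N8-C3 at 2.36 Å (0.33).

So where is the saddle point itself? The transition state lies at 49% of the stretch of the path in which the bonds change, and judged by how far the bond changes have come, the transition state is central. The optimised structure there is exo, with the ester carbonyl group s-cis to the reacting C1-C3 double bond.

Is there any stop on the way to the ring? In the calculation, the path has a single stage.

Which of the two new bonds has come further at the transition state? N6-C1 is further along than N8-C3 at the transition state. Taken bond by bond over the whole stretch, N6-C1 reaches half of its change at 48% of the stretch of the path in which the bonds change, and N8-C3 reaches half of its change at 63% of that stretch.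

That leaves the question a chemist at the hood asks about any new ring closure: how high is the climb? The path itself comes out at a barrier of 15.0 kcal/mol in electronic energy above the complex of the two partners at B3LYP-D3(BJ)/def2-SVP in the gas phase. Beside it stands a barrier of 16.1 kcal/mol in electronic energy above the complex of the two partners at ωB97M-V/def2-TZVP//B3LYP-D3(BJ)/def2-SVP in the gas phase.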